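Bonds to make and break in `C[C:5](=O)[O:9]/[CH:4]=[N:6]/c1ccc(Cl)cc1>>C[C:5](=O)[N:6](c1ccc(Cl)cc1)[CH:4]=[O:9]`: N6-C5 forms, O9-C5 breaks. The step drawn here, read from left to right, is a Mumm rearrangement. On the left stands a molecule whose reacting part is an open chain. C5 is the carbonyl carbon of an acetyl group: it carries a methyl group and a doubly bonded oxygen, and its third partner is O9. O9 has two single bonds, one to C5 and one to C4. C4 carries one hydrogen and is double-bonded to N6. N6 has a single bond to a benzene ring, and the chlorine on that ring stands para to N6. On the right stands an imide, with one nitrogen between two carbonyl groups. N6 has three single bonds, to the ring, to C4 and to C5, and no hydrogen. C5 passes from O9 to N6, two atoms that are both bonded to C4. C4-O9 rises to a double bond, and O9 is now the oxygen of a formyl group, bonded to C4 alone. C4-N6 drops to a single bond. C5 is still an acetyl carbon, now the carbonyl carbon of an amide-type group on N6. All energies are electronic energies in the gas phase; only the level of the energy changes: the geometries are those of B3LYP-D3(BJ)/def2-SVP; by reaction energy is meant the difference between the reactant and the product, each at its lowest located minimum. This step's reaction energy is -9.8 kcal/mol at B3LYP/def2-SVP and -13.3 kcal/mol at B3LYP-D3(BJ)/def2-SVP: a shift of -3.5 kcal/mol. In this class, with 147 steps counted, the median shift is -2.5 kcal/mol, with eight of ten between -3.3 kcal/mol and -1.1 kcal/mol; among those counted, this step lies under that span. For a further step in this class, its reaction energy at B3LYP/def2-SVP less 2.5 kcal/mol stands for the one at B3LYP-D3(BJ)/def2-SVP; the margin is 1.4 kcal/mol (how far the span above reaches from its median); the margin is on the shift between the two levels alone, not on how accurate either level is. On this step: -9.8 kcal/mol less 2.5 kcal/mol gives -12.3 kcal/mol, against -13.3 kcal/mol at B3LYP-D3(BJ)/def2-SVP; the difference, 1.0 kcal/mol, is inside the margin; since the margin is the span's longer side, a step beyond the end nearer the median can still lie inside it.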